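`CO[C@@H]1[C@@H](C#N)[C@H:9]2[C:2](=O)[O:8][C@@H:6]1[CH:7]=[CH:5]2`

A cyano group sits on the ring carbon next to C9 and a methoxy group on the ring carbon next to C6, in the reaction as drawn: `CO[C@@H]1[C@@H](C#N)[C@H:9]2[C:2](=O)[O:8][C@@H:6]1[CH:7]=[CH:5]2>>O=[C:2]=[O:8].CO[C@@H]1[C@@H](C#N)[CH:9]=[CH:5][CH:7]=[CH:6]1`. As drawn, from left to right, this step is a retro-Diels-Alder loss of carbon dioxide from the bicyclic adduct of a 2-pyrone and an alkene. C9 and C6 are the two bridgehead carbons of the reactant, each with one hydrogen. C9 carries the carbonyl carbon C2 and C6 carries the ring oxygen O8, with C2 and O8 joined to each other as an ester link. Three bridges connect C9 to C6: C2 and O8; the alkene carbons C5 and C7, with C5 on C9 and C7 on C6; and the two carbons bearing the cyano and methoxy groups. Two molecules stand on the product side. One is carbon dioxide, `O=[C:2]=[O:8]`, made of C2, O8 and the carbonyl oxygen. The other is a six-membered carbon ring, `CO[C@H]1[CH:6]=[CH:7][CH:5]=[CH:9][C@@H]1C#N`, with the cyano and methoxy groups on two neighbouring saturated carbons and the four alkene carbons running C9, C5, C7, C6. C9-C2 breaks and C6-O8 breaks. No new single bond joins atoms that were apart in the reactant. C9-C5 rises to a double bond, C7-C6 rises to a double bond, and O8-C2 rises to a double bond. C5-C7 drops to a single bond. By reaction energy is meant the difference between the separate, relaxed molecules of the two sides; all energies are electronic energies in the gas phase; one set of geometries, optimised at B3LYP-D3(BJ)/def2-SVP, serves both levels. At B3LYP-D3(BJ)/def2-SVP this step's reaction energy is -3.3 kcal/mol; at B3LYP-D3(BJ)/def2-TZVP it is -9.8 kcal/mol: the reaction energy shifts by -6.5 kcal/mol. Within the class, over 384 counted steps, the median shift is -6.7 kcal/mol, with eight of ten between -7.5 kcal/mol and -6.2 kcal/mol; this step is among those counted and lies inside that span. With a further step of this class in hand, its reaction energy at B3LYP-D3(BJ)/def2-SVP less 6.7 kcal/mol stands for the one at B3LYP-D3(BJ)/def2-TZVP, usually to within 0.8 kcal/mol, that span's farthest reach from its median; such a margin covers the move from one level to the other and says nothing of the error left at the second. On this step: -3.3 kcal/mol less 6.7 kcal/mol gives -10.0 kcal/mol; at B3LYP-D3(BJ)/def2-TZVP the calculation gives -9.8 kcal/mol, a gap of 0.2 kcal/mol, inside the margin.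

How often such an estimate holds was counted on some computed cases of the class; for further cases it may hold less often.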